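Student: If a paper quotes a barrier for this ring expansion, how far does that number depend on the level named beside it?

Tutor: Let us begin with the molecule, `C[C:5](C)=[C:3]1[O:9]C(=O)[CH2:1]1`. It is a four-membered ring made of O9, C3, the methylene carbon C1 and a carbonyl carbon. C3 is bonded to the ring oxygen O9 and to C1, and it carries a double bond that leaves the ring and ends at C5. C5 bears two methyl groups. C1 sits between C3 and the carbonyl carbon.

Now the product, `C[C:5]1(C)[C-:3]=[O+:9]C(=O)[CH2:1]1`. The methylene carbon has left C3 and is attached to C5. C1-C5 forms and C1-C3 breaks. C5 thereby becomes a member of a five-membered ring and keeps both methyl groups. In the drawing, C3-C5 drops to a single bond and C3-O9 rises to a double bond, which puts a formal negative charge on C3 and a formal positive charge on O9. At the saddle point, C1, C3 and C5 make up a three-membered ring of reacting atoms, while C3-O9 lies outside that ring.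

So a carbon shifts from one end of a double bond to the other, and a neutral drawing turns into one with separated formal charges. How high is the barrier, and what does the product cost? One convention before any energy: the level is B3LYP-D3(BJ)/def2-SVP in the gas phase and the energies are given in electronic energy, unless something else is named; a barrier is counted from the minimum at the reactant end of the path.

For the geometry's own level the result is a barrier of 76.8 kcal/mol in electronic energy above the minimum at the reactant end of the path at B3LYP-D3(BJ)/def2-SVP in the gas phase. The product end comes with a 35.7 kcal/mol reaction energy in electronic energy between the minima at the two ends of the path at B3LYP-D3(BJ)/def2-SVP in the gas phase.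

What does the same functional and basis set say when the dispersion term is left out? A single point yields a barrier of 78.7 kcal/mol in electronic energy above the minimum at the reactant end of the path at B3LYP/def2-SVP//B3LYP-D3(BJ)/def2-SVP in the gas phase, along with a 37.8 kcal/mol reaction energy in electronic energy between the minima at the two ends of the path at B3LYP/def2-SVP//B3LYP-D3(BJ)/def2-SVP in the gas phase. As for the difference, at B3LYP-D3(BJ)/def2-SVP, in electronic energy, the D3(BJ) dispersion term lowers the barrier, counted from the minimum at the reactant end of the path, by 1.9 kcal/mol.

And the remaining level? There the calculation finds a barrier of 71.7 kcal/mol in electronic energy above the minimum at the reactant end of the path at ωB97M-V/def2-TZVP//B3LYP-D3(BJ)/def2-SVP in the gas phase. For the product end it has a 32.0 kcal/mol reaction energy in electronic energy between the minima at the two ends of the path at ωB97M-V/def2-TZVP//B3LYP-D3(BJ)/def2-SVP in the gas phase. To answer your question for this pair of levels, set against B3LYP-D3(BJ)/def2-SVP, ωB97M-V/def2-TZVP//B3LYP-D3(BJ)/def2-SVP lowers the barrier, counted from the minimum at the reactant end of the path, by 5.0 kcal/mol, both in electronic energy in the gas phase.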